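Two bonds have to be made in `C[N:5]=[N+:7]=[N-:3].FC(F)C[C:9]#[CH:1]>>C[n:5]1[n:7][n:3][c:9](CC(F)F)[cH:1]1`: N5-C1 and N3-C9. As drawn, none has to break. N5-N7, N7-N3 and C1-C9 remain as links between the same atoms, and their computed bond order goes down from one end of the path to the other. The methyl group stays on N5, the difluoroethyl chain stays on C9, and C1 keeps its hydrogen. The two new bonds close a ring of five atoms, running N5, N7, N3, C9, C1.

As drawn, from left to right, this step is a 1,3-dipolar cycloaddition of an azide to an alkyne.

Before any energy is quoted, a sceptic asks where the structures come from. The saddle point and the minima on both sides were optimised at B3LYP-D3(BJ)/def2-SVP. At the saddle point the reacting atoms form a ring of five atoms. Every other level in this account is a single point on those same geometries. What, then, has to be known? How high is the barrier at the geometry's own level? What does each of the other levels give on identical structures? What do they give for the energy of the whole reaction? And how far from the geometry's own number does each barrier lie?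

Unless the sentence names something else, read every energy as electronic energy at B3LYP-D3(BJ)/def2-SVP in the gas phase and every barrier as measured from the separated molecules. The calculation starts from a barrier that comes to 13.3 kcal/mol above the separated molecules, in electronic energy at B3LYP-D3(BJ)/def2-SVP in the gas phase. Is that number tied to its level? The next two levels share a functional and differ in basis set. The one single point yields a barrier that comes to 19.0 kcal/mol above the separated molecules, in electronic energy at ωB97X-D/6-311+G(d,p)//B3LYP-D3(BJ)/def2-SVP in the gas phase. Its companion brings a barrier that comes to 21.4 kcal/mol above the separated molecules, in electronic energy at ωB97X-D/def2-TZVP//B3LYP-D3(BJ)/def2-SVP in the gas phase. One level remains, with a functional of its own, and its single point delivers a barrier that comes to 19.2 kcal/mol above the separated molecules, in electronic energy at ωB97M-V/def2-TZVP//B3LYP-D3(BJ)/def2-SVP in the gas phase.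

What of the other end of the path, where the ring is closed? The geometry's own level puts there a reaction energy of -77.5 kcal/mol between the separate, relaxed molecules of the two sides, in electronic energy at B3LYP-D3(BJ)/def2-SVP in the gas phase. Next comes a reaction energy of -78.3 kcal/mol between the separate, relaxed molecules of the two sides, in electronic energy at ωB97X-D/6-311+G(d,p)//B3LYP-D3(BJ)/def2-SVP in the gas phase. The companion single point yields a reaction energy of -76.0 kcal/mol between the separate, relaxed molecules of the two sides, in electronic energy at ωB97X-D/def2-TZVP//B3LYP-D3(BJ)/def2-SVP in the gas phase. The remaining one delivers a reaction energy of -77.2 kcal/mol between the separate, relaxed molecules of the two sides, in electronic energy at ωB97M-V/def2-TZVP//B3LYP-D3(BJ)/def2-SVP in the gas phase.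

One question is still open: what separates each barrier from the number at the geometry's own level? Taking the levels in the same order, going from B3LYP-D3(BJ)/def2-SVP to ωB97X-D/6-311+G(d,p)//B3LYP-D3(BJ)/def2-SVP, in electronic energy in the gas phase, raises the barrier, counted from the separated molecules, by 5.7 kcal/mol. For the companion basis set, going from B3LYP-D3(BJ)/def2-SVP to ωB97X-D/def2-TZVP//B3LYP-D3(BJ)/def2-SVP, in electronic energy in the gas phase, raises the barrier, counted from the separated molecules, by 8.1 kcal/mol. For the remaining level, going from B3LYP-D3(BJ)/def2-SVP to ωB97M-V/def2-TZVP//B3LYP-D3(BJ)/def2-SVP, in electronic energy in the gas phase, raises the barrier, counted from the separated molecules, by 5.9 kcal/mol.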